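`C[Si](C)(C)[N:7]=[N+:6]=[N-:9].c1cc(C[C:8]#[CH:4])co1`

Start with the ring of five atoms in which the bonds change: N7, N6 and N9 from the azide, C8 and C4 from the alkyne. Read the reaction with the labels in view: `C[Si](C)(C)[N:7]=[N+:6]=[N-:9].c1cc(C[C:8]#[CH:4])co1>>C[Si](C)(C)[n:7]1[n:6][n:9][c:8](Cc2ccoc2)[cH:4]1`. As drawn, from left to right, this step is a 1,3-dipolar cycloaddition of an azide to an alkyne.

Take the two partners in turn. In `C[Si](C)(C)[N:7]=[N+:6]=[N-:9]` the three nitrogens form a chain, and N7, at one end of it, carries the trimethylsilyl group; N6 in the middle bears the formal positive charge and N9 at the other end the formal negative charge. In `[CH:4]#[C:8]Cc1ccoc1` C4 is the terminal alkyne carbon and holds a hydrogen, while C8 carries the methylene group that leads to the furan ring. On the right of the arrow stands `C[Si](C)(C)[n:7]1[cH:4][c:8](Cc2ccoc2)[n:9][n:6]1`, a triazole: the same five atoms now form a closed ring, with the trimethylsilyl group on N7, the hydrogen on C4 and the methylene group on C8. Two bonds form, N7-C4 and N9-C8, and each joins one end of the nitrogen chain to one carbon of the alkyne.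

You need two conventions for the numbers from here on. Charges are IAO charges and bond orders are Wiberg bond orders in the IAO basis. The setting, unless another is named: electronic energy, B3LYP-D3(BJ)/def2-SVP, the gas phase, with a barrier measured from the complex of the two partners.

Begin at the reactant end of the stretch, and watch the distances N7-C4 and N9-C8. At 3% of the stretch of the path in which the bonds change, the electronic energy at B3LYP-D3(BJ)/def2-SVP in the gas phase is 19.4 kcal/mol above the complex of the two partners, with N7-C4 at 2.42 Å (bond order 0.08), N9-C8 at 2.50 Å (0.07).

Where does the transition state lie? 32% of the stretch of the path in which the bonds change lies before the transition state. How high is that saddle point? The calculation gives a barrier of 25.9 kcal/mol above the complex of the two partners, in electronic energy at B3LYP-D3(BJ)/def2-SVP in the gas phase. Right beside it stands a barrier of 28.2 kcal/mol above the complex of the two partners, in electronic energy at ωB97M-V/def2-TZVP//B3LYP-D3(BJ)/def2-SVP in the gas phase. Which of N7-C4 and N9-C8 has come further at that saddle point? N7-C4 and N9-C8 are about equally far along at the transition state. And how far have the two new bonds come on their way? Early or late is judged here by the bond orders: on average the two forming bonds have come 23% of their way at the transition state (early under 40%, late over 60%), which makes it early; the place on the way, in per cent of the stretch, is a second measure.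

Stay with N7-C4 and N9-C8 for the next stop. At 50% of the stretch of the path in which the bonds change, the electronic energy at B3LYP-D3(BJ)/def2-SVP in the gas phase is 20.0 kcal/mol above the complex of the two partners, with N7-C4 at 1.97 Å (bond order 0.58), N9-C8 at 1.95 Å (0.59).

The path goes on beyond the point at 50% of that stretch: the energy there is still 79.3 kcal/mol above the minimum at the product end of the path. The step has a reaction energy that comes to -59.3 kcal/mol between the minima at the two ends of the path, in electronic energy at B3LYP-D3(BJ)/def2-SVP in the gas phase.

Do N7-C4 and N9-C8 change together or one after the other? Along the path N7-C4 and N9-C8 change together. Where does each of them reach the midpoint of its change? N7-C4 reaches half of its change at 54% of the stretch of the path in which the bonds change, and N9-C8 reaches half of its change at 55% of that stretch. The path runs in one stage.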